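Start with what sits on the reacting atoms in `Fc1ccccc1[C:7]#[N+:5][S-:2].CS[C:9]#[CH:3]>>CS[c:9]1[c:7](-c2ccccc2F)[n:5][s:2][cH:3]1`: C7 carries a benzene ring with a fluorine ortho to the point of attachment, C9 carries a methylsulfanyl group, and C3 carries one hydrogen. As drawn, from left to right, this step is a 1,3-dipolar cycloaddition of a nitrile sulfide to an alkyne. Two molecules stand on the left. One, `Fc1ccccc1[C:7]#[N+:5][S-:2]`, is the nitrile sulfide: a chain of S2, N5 and C7, with a triple bond between C7 and N5, a positive formal charge on N5 and a negative one on S2. The other, `[CH:3]#[C:9]SC`, is the alkyne, with the triple bond between C9 and C3 at the end of the molecule. One molecule stands on the right, `CS[c:9]1[cH:3][s:2][n:5][c:7]1-c1ccccc1F`, an isothiazole, whose five-membered ring holds one sulfur, one nitrogen and three carbons. Two bonds form. The new bond C7-C9 puts the fluorophenyl ring and the methylsulfanyl group on neighbouring ring carbons, and the new bond S2-C3 puts the hydrogen-bearing carbon next to the ring sulfur. No bond breaks as drawn. C7-N5 and C9-C3, each triple on the left, are ring bonds on the right and triple no longer. The product carries no formal charge. A reaction energy here is the product side's energy less the reactant side's, taken between the separate, relaxed molecules of the two sides; throughout this class two molecules become one; the level is B3LYP-D3(BJ)/def2-SVP in the gas phase, for geometries and harmonic frequencies too; 298.15 K, every species an ideal gas at 1 atm. This step has an electronic reaction energy of -78.5 kcal/mol; in free energy it stands at -60.4 kcal/mol: a correction of +18.1 kcal/mol. The entropy term alone comes to +15.4 kcal/mol: the product is one molecule where two moved and turned freely, and that motion is now vibration; the rest of the correction, +2.7 kcal/mol, is zero-point energy and thermal enthalpy. Class aside, over 22,021 computed steps in which two molecules become one, none larger than 28 non-hydrogen atoms, the corrections centre on a median of +18.1 kcal/mol, with four in five between +16.1 kcal/mol and +19.7 kcal/mol; where no class is known, add 18.1 kcal/mol to the electronic reaction energy and keep a margin of 2.0 kcal/mol. That margin comes from the classes counted, most of them cycloadditions, and does not hold for every class: many steps that join two molecules add only about 15 kcal/mol. Within the class, over 396 counted steps, the correction has its median at +17.4 kcal/mol; +15.9 kcal/mol to +19.4 kcal/mol holds four of five; this step's own correction lies inside that range. The reaction energy in free energy of a further step of this class is estimated by its electronic reaction energy plus 17.4 kcal/mol, the margin being 2.0 kcal/mol (how far that range reaches from its median); it is the correction's spread that the margin measures: how accurate the reaction energy is at this level is another matter. On this step the rule by the count of molecules gives -60.4 kcal/mol, which is the computed value to the tenth. The class's rule on this step: -78.5 kcal/mol plus 17.4 kcal/mol gives -61.1 kcal/mol, 0.7 kcal/mol from the computed -60.4 kcal/mol, inside the class's margin of 2.0 kcal/mol; of the two the rule by the count of molecules lands nearer.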